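Student: In `[N-:4]=[N+:7]=[O:2].COC(=O)[C:5]#[C:8]C(F)(F)F>>COC(=O)[c:5]1[o:2][n:7][n:4][c:8]1C(F)(F)F`, which bonds have to be made and which have to go?

Tutor: Two bonds have to be made, O2-C5 and N4-C8. As drawn, from left to right, this step is a 1,3-dipolar cycloaddition of nitrous oxide to an alkyne. On the left stand two molecules. Nitrous oxide, `[N-:4]=[N+:7]=[O:2]`, is an open chain of three atoms, N4, N7 and O2, with N7 in the middle; as drawn, N4 bears a formal negative charge and N7 a formal positive charge. The alkyne, `COC(=O)[C:5]#[C:8]C(F)(F)F`, has its triple bond between C5 and C8. C5 carries a methyl ester group through the ester's carbonyl carbon, and C8 carries a trifluoromethyl group. On the right stands a single molecule, `COC(=O)[c:5]1[o:2][n:7][n:4][c:8]1C(F)(F)F`, a neutral ring of five atoms in the sequence O2, N7, N4, C8, C5. No atom leaves either partner, and no bond is gone altogether. O2-N7, a double bond in nitrous oxide, drops to a single bond. C5-C8, triple in the alkyne, drops to a double bond in the ring of the product, and both formal charges are absent there.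

The geometries come from B3LYP-D3(BJ)/def2-SVP and stay the same at both levels; reaction energies are differences between the separate, relaxed molecules of the two sides; the comparison is of electronic energies in the gas phase. This step's reaction energy is -40.5 kcal/mol at B3LYP/def2-SVP and -45.6 kcal/mol at B3LYP-D3(BJ)/def2-SVP: the reaction energy shifts by -5.1 kcal/mol. In this class, with 56 steps counted, the same change of level shifts the reaction energy by -5.3 kcal/mol in the median, by -6.6 kcal/mol to -4.1 kcal/mol in eight of ten; among those counted, this step lies inside that span. As to a further step of the class, take 5.3 kcal/mol off the value at B3LYP/def2-SVP, and the result estimates that step's reaction energy at B3LYP-D3(BJ)/def2-SVP, allowing 1.3 kcal/mol (how far that span reaches from its median); what the margin covers is the shift's spread among the counted steps, not the error of either level. On this step: -40.5 kcal/mol less 5.3 kcal/mol gives -45.8 kcal/mol; the value computed at B3LYP-D3(BJ)/def2-SVP is -45.6 kcal/mol; the difference, 0.2 kcal/mol, is inside the margin.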